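`CO[C:9]1=[C:6](C)[CH2:7][S:2](=O)(=O)[CH2:8]1>>CO[C:9]([C:6](C)=[CH2:7])=[CH2:8].O=[S:2]=O`

`CCC[C:9]1=[C:6](C)[CH2:7][S:2](=O)(=O)[CH2:8]1>>CCC[C:9]([C:6](C)=[CH2:7])=[CH2:8].O=[S:2]=O`

Each of the two reactions drawn here, read from left to right, is a cheletropic loss of sulfur dioxide from a 3-sulfolene to a diene.

The ring is the same in the methoxy member and the propyl member: five atoms, running S2, C7, C6, C9, C8 and back to S2. S2 carries two doubly bonded oxygens and keeps them. C6 carries a methyl group, and the ring double bond joins C6 to C9. C7 and C8 are the two methylene carbons on either side of the sulfur.

In both members the C7-S2 and C8-S2 bonds break in the same step, and the drawing shows no new bond between atoms that were apart. The carbon skeleton stays in one piece and its bonds are redrawn: C7-C6 rises to a double bond, C9-C8 rises to a double bond, and C6-C9 drops to a single bond.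

The one group that is changed sits on C9: a methoxy group, joined through its oxygen, in the methoxy member, and a propyl group, joined through its end carbon, in the propyl member. C9 is itself an atom of the redrawn skeleton, and it stands next to C8, an end of a breaking bond.

Each member gives sulfur dioxide, made of S2 and its oxygens, and an open-chain diene, C7=C6-C9=C8, with the methyl group on C6 and the changed group on C9.

The zero of both barriers is the reactant at its lowest located minimum; each structure is the one optimised in the gas phase, and the solvent model is laid on it by a single point; two barriers that lie 1.0 kcal/mol or less apart count as too close to call; the barriers are told in electronic energy, all of them at B3LYP-D3(BJ)/def2-SVP.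

In the gas phase, the methoxy member has a barrier of 17.9 kcal/mol and the propyl member one of 22.1 kcal/mol, a gap of 4.2 kcal/mol with the methoxy member as the lower.

In a conductor-like polarizable continuum model of toluene one finds a barrier of 18.1 kcal/mol for the methoxy member and of 22.9 kcal/mol for the propyl member, a gap of 4.8 kcal/mol with the methoxy member as the lower.

Set against the gas phase, the conductor-like model of toluene moves the methoxy member's barrier by +0.2 kcal/mol and the propyl member's by +0.8 kcal/mol; with its sign, as the propyl member's barrier less the methoxy member's, the gap reads +4.2 kcal/mol and then +4.8 kcal/mol: a move of 0.6 kcal/mol.

Over 397 counted pairs, made of 293 reactions of this class, the same change of medium moves a barrier by 0.6 kcal/mol in the median and a pair's gap by 0.4 kcal/mol, sizes without sign; eight of ten gaps move by 0.8 kcal/mol or less; of the 225 pairs whose gap is called in the gas phase, the order is kept in the conductor-like model of toluene by 197, turned round by none and too close to call for 28; this pair is one of those counted.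

With a further pair of the class in view, the gap in the gas phase carries over to the conductor-like model of toluene as it is, within 0.8 kcal/mol in eight cases of ten; against a gap's 0.4 kcal/mol, a barrier's own median move is 0.6 kcal/mol: more, but not twice as much; how true the continuum model is lies outside these numbers.

This pair's gap moves by 0.6 kcal/mol, within the 0.8 kcal/mol that eight of ten keep; the pair's order holds: the methoxy member has the lower barrier in the gas phase and in the conductor-like model of toluene.

How often such an estimate holds was counted on some computed cases of the class; for further cases it may hold less often.

The gas-phase barriers are better taken from ωB97M-V/def2-TZVP, which on the same geometries gives 31.4 kcal/mol for the methoxy member and 35.5 kcal/mol for the propyl member.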